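The reactant `C=COCC#Cc1ccoc1` bears a furan ring at one end of its carbon-carbon triple bond and a methylene group at the other, and that methylene group carries the oxygen of a vinyl ether. The reaction as drawn is `c1cc([C:8]#[C:1][CH2:6][O:7][CH:5]=[CH2:9])co1>>c1cc([C:8]([CH2:9][CH:5]=[O:7])=[C:1]=[CH2:6])co1`. As drawn, from left to right, this step is a propargyl Claisen-type [3,3]-sigmatropic rearrangement to an allene. The furan ring has five members, one of them oxygen, and it is joined to C8 through the ring carbon that stands one atom away from the ring oxygen. C8 bears this ring and no hydrogen. C1, the other carbon of the triple bond, also bears no hydrogen, and its single bond leads to C6. C6 is a methylene carbon with two hydrogens and a single bond to O7. O7 is the ether oxygen between C6 and C5. C5 bears one hydrogen and a double bond to C9, a terminal methylene carbon. The reacting atoms thus lie in an open chain, C8, C1, C6, O7, C5, C9, whose two ends, C8 and C9, share no bond in the reactant. Six bonds change in this single step. C9-C8 forms, and O7-C6 breaks. C5-O7 rises to a double bond, and C6-C1 rises to a double bond. C9-C5 drops to a single bond, and the triple bond C1-C8 drops to a double bond. At the saddle point the reacting atoms form a ring of six atoms. No bond of the furan ring stands among those that change, and the oxygen of that ring takes no part. Reactant and product are isomers. The product `[CH2:6]=[C:1]=[C:8]([CH2:9][CH:5]=[O:7])c1ccoc1` has two new groups: an allene over C8, C1 and C6, ending in a methylene carbon, and an aldehyde at C5, tied through the methylene carbon C9 to C8, which still carries the furan ring.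
In this class one molecule passes through the saddle point; level, geometries and harmonic frequencies: B3LYP-D3(BJ)/def2-SVP; an ideal gas, 298.15 K, 1 atm; barriers count from the reactant at its lowest located minimum. Added here are the changes in zero-point energy and thermal enthalpy and the entropy term, which is minus the temperature times the change in entropy. 29.4 kcal/mol in electronic energy, 28.8 kcal/mol in free energy: a correction of -0.6 kcal/mol. Four in five of 177 counted reactions of the class show a correction from -1.4 kcal/mol to +0.5 kcal/mol, median -0.6 kcal/mol; here it lies inside that range. Taking 0.6 kcal/mol off the electronic barrier of each of these reactions gave the one in free energy to within 1.1 kcal/mol in at least four cases in five: the margin to keep. For this reaction the median correction gives 28.8 kcal/mol, the computed barrier 28.8 kcal/mol: a gap of 0.0 kcal/mol, inside the margin.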